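`CC(C)[C:6]#[N+:8][O-:5].CS[CH:4]=[CH2:9]`

Let us start with the bonds: C6-C4 forms and O5-C9 forms, and these are the two new bonds that close the ring of the product `CS[C@@H:4]1[CH2:9][O:5][N:8]=[C:6]1C(C)C`. To keep the names straight, partner A is `CC(C)[C:6]#[N+:8][O-:5]`, which bears O5, C6 and N8, and partner B is `[CH2:9]=[CH:4]SC`, which bears C4 and C9. On partner A, C6 carries the isopropyl group and is drawn with a triple bond to N8, which in turn holds O5 with its formal negative charge. On partner B, C4 carries the methylthio group, while C9 is the unsubstituted methylene end. In the drawn product C6-N8 drops to a double bond and C4-C9 drops to a single bond. The sulfur-bearing carbon ends up next to the isopropyl-bearing carbon, and the oxygen takes the methylene end.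

What do we want to know? How close have the two ends come at the saddle point, how far has each new bond changed, and what does it cost to get there?

The reacting atoms form a ring of five atoms at the saddle point, and the optimised structure has lengths of 2.18 Å for C6-C4 and 2.27 Å for O5-C9 at the transition state. For scale, we find C6-C4 measuring 1.51 Å at the product end of the path and O5-C9 measuring 1.44 Å. Before we speak of bond orders, a convention: charges are IAO charges and bond orders are Wiberg bond orders in the IAO basis, at B3LYP-D3(BJ)/def2-SVP. In those terms, the bond order of O5-C9 at the transition state, 0.26, is smaller than that of C6-C4, 0.32. Looking at both, on average the two forming bonds stand at 30% of their change in bond order at the transition state. Where does that place the saddle point between the two sides? In the calculation, this is an early transition state, and the path has a single stage.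

Which partner gives electrons? We look at the frontier orbitals, where the gap from the HOMO of partner A to the LUMO of partner B at B3LYP-D3(BJ)/def2-SVP, 7.0 eV, is larger than the gap from the HOMO of partner B to the LUMO of partner A at B3LYP-D3(BJ)/def2-SVP, 6.5 eV. The fragment charges say that partner B has given up 0.03 e of charge at the transition state.

Now the energies, and again a convention: unless something else is named, an energy here is an electronic energy at ωB97X-D/def2-SVP on geometries from B3LYP-D3(BJ)/def2-SVP in the gas phase, and a barrier is counted from the separated molecules. What does it cost to bend each partner into shape? Here the electronic distortion energy of partner A at B3LYP-D3(BJ)/def2-SVP in the gas phase, 20.9 kcal/mol, is larger than that of partner B, 6.7 kcal/mol. Against this cost stands an electronic interaction energy of -17.1 kcal/mol between the two distorted partners at the transition state at B3LYP-D3(BJ)/def2-SVP in the gas phase. How high is the climb, then? The computed answer is a barrier of 14.6 kcal/mol in electronic energy above the separated molecules at ωB97X-D/def2-SVP//B3LYP-D3(BJ)/def2-SVP in the gas phase. And where does the step end? We arrive at a reaction energy in electronic energy between the separate, relaxed molecules of the two sides at ωB97X-D/def2-SVP//B3LYP-D3(BJ)/def2-SVP in the gas phase that comes to -48.1 kcal/mol.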